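Before any calculation there is a drawing and nothing else. The forecaster saw the structures, the bonds that change, the level and the medium. The forecaster saw no number of the calculation. The step as drawn is `CS(=O)(=O)[N:9]=[N+:4]=[N-:8].CN(C)[CH:7]=[CH2:2]>>CN(C)[C@H:7]1[N:9](S(C)(=O)=O)[N:4]=[N:8][CH2:2]1`. The step drawn here, read from left to right, is a 1,3-dipolar cycloaddition of an azide to an alkene. Partner A is `CS(=O)(=O)[N:9]=[N+:4]=[N-:8]`, which bears N4, N8 and N9, and partner B is `[CH2:2]=[CH:7]N(C)C`, which bears C2 and C7.

What does the drawing itself say? In partner A a chain of three nitrogens runs N9, N4, N8, and N9 carries the sulfonyl group with its methyl. In partner B the double bond joins C7 to C2; C7 carries the dimethylamino group and C2 is the methylene end. Two bonds form, N9-C7 and N8-C2, and the three nitrogens and two carbons close a ring of five atoms. C7-C2 drops to a single bond, and N9-N4 drops to a single bond. In the drawn product N4 and N8 are joined by a double bond, and C7 is a ring carbon bearing the dimethylamino group next to N9, which keeps the sulfonyl group.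

How far would each new bond have come at the saddle point? The forecaster reasoned that the dimethylamino group would push electron density into the alkene and toward C2. It reasoned that the sulfonyl group would make the azide electrophilic. The forecaster expected N8 to be the site best able to accept density from that carbon. It concluded that N8-C2 would be the bond under construction at the transition state, and it expected N9-C7 to lag behind at a much greater distance.

Where on the path should the transition state lie? The forecaster argued that partners so well matched in polarity would need little reorganization. The transition state was therefore expected to come early, with the charge transfer only partly developed.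

And how high should the barrier be? The forecaster reasoned that bringing two molecules together would add an entropic penalty to the electronic barrier. It judged the free-energy barrier as that penalty on top of the electronic climb.

The calculation takes over with the geometry. The optimised saddle point carries a single imaginary frequency of 194i cm-1. At the methylene end the contact shows N8-C2 measuring 2.10 Å at the transition state. The forecast of 2.05 Å for N8-C2 came out 0.05 Å too short, which counts as a hit. At the carbon with the dimethylamino group the contact shows N9-C7 measuring 2.66 Å. The forecast of 2.65 Å for N9-C7 came out 0.01 Å too short, which counts as a hit. The finished ring has N8-C2 measuring 1.47 Å at the product end of the path and N9-C7 measuring 1.52 Å.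

Bond orders come next. Charges are IAO charges and bond orders are Wiberg bond orders in the IAO basis, at B3LYP-D3(BJ)/def2-SVP. The saddle point has an N8-C2 bond order of 0.38 at the transition state beside an N9-C7 bond order of 0.09. N8-C2 stands at 37% of its change in bond order, and N9-C7 stands at 10% of its change in bond order. The calculation assigns the pair a synchronicity of 0.41 at the transition state. Of the stretching of the two forming bonds in the imaginary mode, N8-C2 makes up 80%. On average the two forming bonds stand at 24% of their change in bond order at the transition state. The blind forecast that the transition state would be early holds: this is an early transition state.

What has happened inside the partners by then? The same structure has an N9-N4 bond order of 1.32 at the transition state, a C7-C2 bond order of 1.47 and an N4-N8 bond order of 2.11. Charge has moved as well: partner A has taken up 0.32 e of charge at the transition state, and partner B has given up 0.32 e of charge at the transition state. The path runs in two stages through a single transition state, with no minimum between them.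

Now for what all this costs. Unless something else is named, an energy here is a free energy (low modes after Grimme, 1 M) at ωB97M-V/def2-TZVP on geometries from B3LYP-D3(BJ)/def2-SVP in the gas phase and a barrier is counted from the separated molecules. Partner A needs 22.3 kcal/mol of electronic energy to distort partner A into its transition-state shape at B3LYP-D3(BJ)/def2-SVP in the gas phase. Partner B needs 5.1 kcal/mol of electronic energy to distort partner B into its transition-state shape at B3LYP-D3(BJ)/def2-SVP in the gas phase. Set against these stands an electronic interaction energy of -27.9 kcal/mol between the two distorted partners at the transition state at B3LYP-D3(BJ)/def2-SVP in the gas phase. The whole step carries a reaction energy of -12.5 kcal/mol at ωB97M-V/def2-TZVP//B3LYP-D3(BJ)/def2-SVP in the gas phase, in free energy (low modes after Grimme, 1 M), between the separate, relaxed molecules of the two sides.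

How high does the barrier come out? On the geometries optimised at B3LYP-D3(BJ)/def2-SVP, the saddle point's and those of the minima on both sides, the barrier in free energy (low modes after Grimme, 1 M) above the separated molecules in the gas phase comes to 12.6 kcal/mol at B3LYP-D3(BJ)/def2-SVP, 13.7 kcal/mol at PBE0-D3(BJ)/def2-SVP, 18.3 kcal/mol at ωB97X-D/6-311+G(d,p), 22.3 kcal/mol at ωB97X-D/def2-TZVP and 21.7 kcal/mol at ωB97M-V/def2-TZVP. The blind forecast of 18.0 kcal/mol for the barrier in free energy (low modes after Grimme, 1 M) above the separated molecules at ωB97M-V/def2-TZVP//B3LYP-D3(BJ)/def2-SVP in the gas phase came out 3.7 kcal/mol too low.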